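The azide `C=CC[N:3]=[N+:1]=[N-:6]` is a chain of three nitrogens, N3, N1 and N6, with the positive formal charge on the middle atom N1 and the negative one on the outer atom N6. N3 carries a three-carbon chain that ends in a carbon-carbon double bond. The alkyne `C[C:5]#[C:2]c1ncco1` has a triple bond between C5 and C2. C5 bears a methyl group. C2 bears an oxazole ring, a five-membered ring with one oxygen and one nitrogen, joined through the ring carbon that lies between those two atoms.

The reaction as drawn is `C=CC[N:3]=[N+:1]=[N-:6].C[C:5]#[C:2]c1ncco1>>C=CC[n:3]1[n:1][n:6][c:2](-c2ncco2)[c:5]1C`.

As drawn, from left to right, this step is a 1,3-dipolar cycloaddition of an azide to an alkyne.

Reading the two sides against each other, two bonds form, N3-C5 and N6-C2. With them a five-membered ring closes, made of N3, N1, N6, C2 and C5. In that ring C5, with its methyl group, stands next to N3 and its chain, and C2, with the oxazole ring, stands next to N6. The carbon-carbon double bond of the chain is drawn alike on both sides. What the drawing leaves open is the height of the path and the order in which the new bonds change.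

Energies are given in electronic energy at B3LYP-D3(BJ)/def2-SVP in the gas phase, unless something else is named, and a barrier is counted from the complex of the two partners. The bond orders are of Wiberg's kind, in the IAO basis and the charges are IAO charges.

The atoms to look at are N3 and C5, and N6 and C2: at 26% of the stretch of the path in which the bonds change the electronic energy at B3LYP-D3(BJ)/def2-SVP in the gas phase is 20.1 kcal/mol above the complex of the two partners, with N3-C5 at 2.22 Å (bond order 0.23), N6-C2 at 2.28 Å (0.23).

Where does the transition state lie? The transition state comes at 30% of the stretch of the path in which the bonds change. The saddle point in the calculation stands at a 20.2 kcal/mol barrier in electronic energy above the complex of the two partners at B3LYP-D3(BJ)/def2-SVP in the gas phase. Beside it comes a 23.5 kcal/mol barrier in electronic energy above the complex of the two partners at ωB97M-V/def2-TZVP//B3LYP-D3(BJ)/def2-SVP in the gas phase.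

How far have N3-C5 and N6-C2 come at that saddle point? The two forming bonds have made 21% of their change in bond order at the transition state, on average: by that measure (under 40% early, over 60% late) it is early; where it lies on the way, in per cent of the stretch, is another measure. At the transition state, N3-C5 and N6-C2 are about equally far along.

Do the two bonds change together or one after the other? Along the path N6-C2 and N3-C5 change together. Along the path the bonds change in one stage. For each bond on its own, N3-C5 reaches half of its change at 56% of the stretch of the path in which the bonds change, and N6-C2 reaches half of its change at 55% of that stretch.

Back to the atoms N3, C5, N6 and C2: at 97% of the stretch of the path in which the bonds change the electronic energy at B3LYP-D3(BJ)/def2-SVP in the gas phase is 49.3 kcal/mol below the complex of the two partners, with N3-C5 at 1.45 Å (bond order 1.18), N6-C2 at 1.45 Å (1.20).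

At 97% of that stretch the path is not yet at its end: the energy there lies 22.0 kcal/mol above the minimum at the product end of the path. The calculation gives a reaction energy of -71.3 kcal/mol in electronic energy between the minima at the two ends of the path at B3LYP-D3(BJ)/def2-SVP in the gas phase.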